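For the step `CC(C)Oc1ccc(/[C:1](=[N:3]\C)[N:2]=[N+:7]=[N-:5])cc1>>CC(C)Oc1ccc(-[c:1]2[n:3](C)[n:5][n:7][n:2]2)cc1`, the question is what barrier and what reaction energy each level of theory gives on a single set of optimised structures, and how far each barrier lies from the value at the level of the optimisation.

C1 carries two nitrogens and a benzene ring, and that ring has an isopropoxy group at its para position. N3 carries a methyl group. N2 starts the azide chain, which runs on through N7, with a formal positive charge, to N5, with a formal negative charge. In the reactant C1 has a double bond to N3 and a single bond to N2. One new bond is drawn: N3-N5 forms, and the end of the chain closes onto the nitrogen that bears the methyl group. The product holds a five-membered ring of one carbon and four nitrogens, with the benzene ring on its carbon and the methyl group on one nitrogen. The step drawn here, read from left to right, is an azide-tetrazole ring closure.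

The saddle point and the minima on both sides were optimised at B3LYP-D3(BJ)/def2-SVP in the gas phase, and every other level in this answer is a single point on those structures. How high is the barrier at the level of the optimisation? What do the other levels give for the barrier and for the reaction energy? By how much does each of them shift the barrier? Unless something else is named, an energy here is an electronic energy at B3LYP-D3(BJ)/def2-SVP in the gas phase, and a barrier is counted from the reactant at its lowest located minimum.

The step faces a 12.8 kcal/mol barrier in electronic energy above the reactant at its lowest located minimum at B3LYP-D3(BJ)/def2-SVP in the gas phase. The opening single point keeps the basis set and gives a 13.3 kcal/mol barrier in electronic energy above the reactant at its lowest located minimum at B3LYP/def2-SVP//B3LYP-D3(BJ)/def2-SVP in the gas phase. A change of basis set brings an 11.4 kcal/mol barrier in electronic energy above the reactant at its lowest located minimum at B3LYP-D3(BJ)/6-31G(d)//B3LYP-D3(BJ)/def2-SVP in the gas phase. With another functional and another basis set, the calculation arrives at a 15.5 kcal/mol barrier in electronic energy above the reactant at its lowest located minimum at M06-2X/6-311+G(d,p)//B3LYP-D3(BJ)/def2-SVP in the gas phase. Yet another functional on the original basis set yields a 14.1 kcal/mol barrier in electronic energy above the reactant at its lowest located minimum at ωB97X-D/def2-SVP//B3LYP-D3(BJ)/def2-SVP in the gas phase. That same functional with a different basis set comes to a 15.0 kcal/mol barrier in electronic energy above the reactant at its lowest located minimum at ωB97X-D/def2-TZVP//B3LYP-D3(BJ)/def2-SVP in the gas phase.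

Now the reaction energies, from `C/N=C(/N=[N+]=[N-])c1ccc(OC(C)C)cc1` to `CC(C)Oc1ccc(-c2nnnn2C)cc1`, with the levels in the same order. The level of the optimisation assigns the step a reaction energy of -18.3 kcal/mol in electronic energy between the separate, relaxed molecules of the two sides at B3LYP-D3(BJ)/def2-SVP in the gas phase. The opening single point gives a reaction energy of -18.0 kcal/mol in electronic energy between the separate, relaxed molecules of the two sides at B3LYP/def2-SVP//B3LYP-D3(BJ)/def2-SVP in the gas phase. The change of basis set brings a reaction energy of -21.0 kcal/mol in electronic energy between the separate, relaxed molecules of the two sides at B3LYP-D3(BJ)/6-31G(d)//B3LYP-D3(BJ)/def2-SVP in the gas phase. Next in line stands a reaction energy of -22.0 kcal/mol in electronic energy between the separate, relaxed molecules of the two sides at M06-2X/6-311+G(d,p)//B3LYP-D3(BJ)/def2-SVP in the gas phase. The pair of levels that share a functional then gives a reaction energy of -23.6 kcal/mol in electronic energy between the separate, relaxed molecules of the two sides at ωB97X-D/def2-SVP//B3LYP-D3(BJ)/def2-SVP in the gas phase. Its second member yields a reaction energy of -22.3 kcal/mol in electronic energy between the separate, relaxed molecules of the two sides at ωB97X-D/def2-TZVP//B3LYP-D3(BJ)/def2-SVP in the gas phase.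

What remains is the shift of each barrier from the value at the level of the optimisation. For the opening single point, in electronic energy in the gas phase, the change from B3LYP-D3(BJ)/def2-SVP to B3LYP/def2-SVP//B3LYP-D3(BJ)/def2-SVP moves the barrier, counted from the reactant at its lowest located minimum, by 0.6 kcal/mol, which counts as about the same. For the change of basis set, in electronic energy in the gas phase, the change from B3LYP-D3(BJ)/def2-SVP to B3LYP-D3(BJ)/6-31G(d)//B3LYP-D3(BJ)/def2-SVP lowers the barrier, counted from the reactant at its lowest located minimum, by 1.4 kcal/mol. For the other functional with the other basis set, in electronic energy in the gas phase, the change from B3LYP-D3(BJ)/def2-SVP to M06-2X/6-311+G(d,p)//B3LYP-D3(BJ)/def2-SVP raises the barrier, counted from the reactant at its lowest located minimum, by 2.7 kcal/mol. The closing pair begins on the original basis set, where in electronic energy in the gas phase, the change from B3LYP-D3(BJ)/def2-SVP to ωB97X-D/def2-SVP//B3LYP-D3(BJ)/def2-SVP raises the barrier, counted from the reactant at its lowest located minimum, by 1.3 kcal/mol. On the different basis set, in electronic energy in the gas phase, the change from B3LYP-D3(BJ)/def2-SVP to ωB97X-D/def2-TZVP//B3LYP-D3(BJ)/def2-SVP raises the barrier, counted from the reactant at its lowest located minimum, by 2.2 kcal/mol.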